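Notes to self, structures first: `Fc1cccc([NH2+:6][BH3-:7])c1.C[N:2]=[CH2:8]>>Fc1cccc([NH:6][BH2:7])c1.C[NH:2][CH3:8]`. N6 is drawn with a plus charge and carries the ring with its meta fluorine, two hydrogens (one of them H6) and B7. B7 is drawn with a minus charge and carries H7 and two further hydrogens. N2 has a methyl group, and C8 is a methylene end. H6 goes from N6 to N2, and H7 goes from B7 to C8. So H6-N6 and B7-H7 break, H6-N2 and H7-C8 form, and C8-N2 drops to a single bond. As drawn, from left to right, this step is a transfer of two hydrogens from an amine borane to an imine.

The forecaster reasoned that the fluorinated ring would make H6 more acidic and ease the proton half. It reasoned that the same ring would weaken donation from N6 to B7 and make the hydride half slightly harder. The forecaster thought the methyl group on N2 would raise the basicity of that nitrogen. It judged that C8 would stay open to hydride attack. The forecaster concluded that these effects should roughly balance. For the overall energy, the forecaster argued that taking H6 and H7 off N6 and B7 would cost little. It reasoned that a new boron-nitrogen pi bond would compensate for the two bonds lost. Reducing the carbon-nitrogen double bond was expected to be strongly favorable, and the forecaster thought conjugation with the ring in the product would nudge the total toward the larger side.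

Now the climb itself. Unless something else is named, an energy here is an electronic energy at ωB97M-V/def2-TZVP on geometries from B3LYP-D3(BJ)/def2-SVP in the gas phase and a barrier is counted from the separated molecules. The calculation places the saddle point at a barrier of 9.4 kcal/mol above the separated molecules, in electronic energy at ωB97M-V/def2-TZVP//B3LYP-D3(BJ)/def2-SVP in the gas phase. On the height of this climb, the blind forecast of 22.0 kcal/mol for the barrier in electronic energy above the separated molecules at ωB97M-V/def2-TZVP//B3LYP-D3(BJ)/def2-SVP in the gas phase proved 12.6 kcal/mol too high.

Then up the ladder of energy kinds, same saddle point each time. Zero-point energy comes in with a barrier of 7.9 kcal/mol above the separated molecules, in electronic energy with zero-point energy at ωB97M-V/def2-TZVP//B3LYP-D3(BJ)/def2-SVP in the gas phase. The enthalpy of activation is the heat taken up at constant pressure in going from the starting molecules to the saddle point. Here that term stands as a barrier of 7.4 kcal/mol above the separated molecules, in enthalpy at ωB97M-V/def2-TZVP//B3LYP-D3(BJ)/def2-SVP in the gas phase. Free energy comes next, with a barrier of 20.1 kcal/mol above the separated molecules, in free energy (harmonic, 1 atm) at ωB97M-V/def2-TZVP//B3LYP-D3(BJ)/def2-SVP in the gas phase. The low modes get their own treatment in a barrier of 20.5 kcal/mol above the separated molecules, in free energy (low modes after Grimme, 1 atm) at ωB97M-V/def2-TZVP//B3LYP-D3(BJ)/def2-SVP in the gas phase. Changing the standard state brings a barrier of 18.2 kcal/mol above the separated molecules, in free energy (harmonic, 1 M) at ωB97M-V/def2-TZVP//B3LYP-D3(BJ)/def2-SVP in the gas phase. With the low modes handled as before, the same standard state brings a barrier of 18.6 kcal/mol above the separated molecules, in free energy (low modes after Grimme, 1 M) at ωB97M-V/def2-TZVP//B3LYP-D3(BJ)/def2-SVP in the gas phase.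

All of those count from the separated molecules. The other zero is the complex that the two partners form, the minimum at the reactant end of the path. Counted from there, the saddle point stands at a barrier of 20.4 kcal/mol above the complex of the two partners, in electronic energy at ωB97M-V/def2-TZVP//B3LYP-D3(BJ)/def2-SVP in the gas phase. The enthalpy from that complex comes to a barrier of 16.9 kcal/mol above the complex of the two partners, in enthalpy at ωB97M-V/def2-TZVP//B3LYP-D3(BJ)/def2-SVP in the gas phase. Free energy from the same complex comes to a barrier of 20.0 kcal/mol above the complex of the two partners, in free energy (harmonic, 1 M) at ωB97M-V/def2-TZVP//B3LYP-D3(BJ)/def2-SVP in the gas phase. With the low modes treated separately, the entry is a barrier of 19.1 kcal/mol above the complex of the two partners, in free energy (low modes after Grimme, 1 M) at ωB97M-V/def2-TZVP//B3LYP-D3(BJ)/def2-SVP in the gas phase.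

Last, where the step leads. The path ends with a reaction energy of -27.8 kcal/mol between the minima at the two ends of the path, in electronic energy at ωB97M-V/def2-TZVP//B3LYP-D3(BJ)/def2-SVP in the gas phase. The geometry method gives a reaction energy of -27.0 kcal/mol between the minima at the two ends of the path, in electronic energy at B3LYP-D3(BJ)/def2-SVP in the gas phase. The relaxed molecules show a reaction energy of -34.0 kcal/mol between the separate, relaxed molecules of the two sides, in electronic energy at ωB97M-V/def2-TZVP//B3LYP-D3(BJ)/def2-SVP in the gas phase. The blind forecast of -27.0 kcal/mol for the reaction energy in electronic energy between the separate, relaxed molecules of the two sides at ωB97M-V/def2-TZVP//B3LYP-D3(BJ)/def2-SVP in the gas phase proved 7.0 kcal/mol too high.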